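What happens to the bonds when this alkyne meets this borane, how high is the barrier of the step, and what margin belongs on a further step of its class?

In the alkyne `COC(=O)CC[C:8]#[CH:9]`, C9 is the chain end and carries one hydrogen of its own, while C8 carries a chain of two methylene groups that ends in a methyl ester group. In the borane `C1CO[BH:6]O1`, B6 carries H6 and two oxygen atoms, and these oxygen atoms belong, with B6 and two methylene groups, to a five-membered ring. The product as drawn is `COC(=O)CC[C:8](=[CH2:9])[B:6]1OCCO1`. As drawn, from left to right, this step is a hydroboration of an alkyne by a free monomeric borane, boron and hydrogen adding to one side over four centres.

Two bonds form and one breaks: C8-B6 forms between boron and the carbon that carries the chain, C9-H6 forms at the chain end, and B6-H6 breaks. C8-C9 drops from a triple to a double bond. What is new in the product is an alkene with boron on one carbon: C8 bears the ring through B6, C9 is a methylene end with two hydrogens, the former H6 among them, and B6 bears carbon in place of hydrogen.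

In this class two molecules meet at the saddle point; its barriers here are measured from the separated molecules, at B3LYP-D3(BJ)/def2-SVP, on that level's own geometries and harmonic frequencies, each gas ideal at 1 atm, 298.15 K. To reach a free energy of activation the electronic barrier is corrected for zero-point energy, for thermal enthalpy and, through minus the temperature times its change, for entropy. This step's barrier is 28.2 kcal/mol in electronic energy and 43.0 kcal/mol in free energy: a correction of +14.8 kcal/mol. At the saddle point the two partners travel and tumble as one body; the free motion that is lost shows in the entropy term, +14.7 kcal/mol by itself. 126 steps of the class are counted: their median correction is +12.8 kcal/mol, and four of five run from +11.2 kcal/mol to +14.2 kcal/mol; this step's correction lies over that range. Expect a further step's barrier in free energy to be its electronic barrier plus 12.8 kcal/mol, with a margin of 1.6 kcal/mol, as in at least four of five counted steps of the class. Here: 28.2 kcal/mol plus 12.8 kcal/mol makes 41.0 kcal/mol, against 43.0 kcal/mol computed: 2.0 kcal/mol apart, outside the margin.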